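`C[C:5]1=[CH:3]CC[CH:2]=[CH:8]1.CC(=O)OC[CH:7]=[O:4]`

I start with what sits where. The ring molecule has six ring atoms and two double bonds, C5-C3 and C2-C8. C5 carries a methyl group and stands next to C3. C8 carries only hydrogen and stands next to C2. C2 and C3 are the two ends of the diene, and each is joined to a ring methylene. The other molecule is an aldehyde. Its carbon C7 carries the acetoxymethyl group, and O4 is its carbonyl oxygen.

I write the step down: `C[C:5]1=[CH:3]CC[CH:2]=[CH:8]1.CC(=O)OC[CH:7]=[O:4]>>CC(=O)OC[C@@H:7]1[C@@H:2]2CC[C@@H:3]([C:5](C)=[CH:8]2)[O:4]1`. I read off the changes. C2-C7 forms. C3-O4 forms. C7-O4 drops to a single bond. C5-C3 drops to a single bond, and so does C2-C8. C8-C5 rises to a double bond.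

The step drawn here, read from left to right, is a hetero-Diels-Alder reaction of a diene with a heterodienophile.

What should this cost? The forecaster reasoned that the methyl group on C5 would raise the filled orbital of the diene. It expected the ester group to make the carbonyl a somewhat better acceptor. The forecaster thought a plain aldehyde would be a poor partner compared with activated alkenes. It expected both reactants to pay for bending into a boat-like arrangement.

And the balance of the step? The forecaster reasoned that two pi bonds would become two sigma bonds. It expected the loss of a carbonyl pi bond to be less favourable than the all-carbon case. The bicyclic product should also pay a price for its rings. The forecaster expected a step that releases energy overall.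

Now I need numbers, and terms for them: here the level is ωB97M-V/def2-TZVP//B3LYP-D3(BJ)/def2-SVP in the gas phase, energies are told in electronic energy and a barrier is measured from the separated molecules, save where something else is named. The calculation finds a barrier of 25.3 kcal/mol above the separated molecules, in electronic energy at ωB97M-V/def2-TZVP//B3LYP-D3(BJ)/def2-SVP in the gas phase. On that climb, the blind forecast of 27.0 kcal/mol for the barrier in electronic energy above the separated molecules at ωB97M-V/def2-TZVP//B3LYP-D3(BJ)/def2-SVP in the gas phase came out 1.7 kcal/mol too high, which counts as a hit.

Next, the starting point. The same saddle point also has a barrier of 30.3 kcal/mol above the complex of the two partners, in electronic energy at ωB97M-V/def2-TZVP//B3LYP-D3(BJ)/def2-SVP in the gas phase.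

How far apart do the two zeros lie? Counted from the complex of the two partners the barrier in electronic energy at B3LYP-D3(BJ)/def2-SVP in the gas phase is 7.5 kcal/mol higher than counted from the separated molecules. The depth of the complex is no sharp number here: in a double-zeta basis close partners borrow each other's basis functions, and that lowers both the complex and the transition state by a few kcal/mol against the separated molecules.

I move on. I keep the geometries fixed and change only the method. With the saddle point and the minima on both sides kept as optimised at B3LYP-D3(BJ)/def2-SVP, the barrier in electronic energy above the separated molecules in the gas phase comes to 18.5 kcal/mol at B3LYP-D3(BJ)/def2-SVP, 26.9 kcal/mol at B3LYP/6-31G(d), 22.7 kcal/mol at ωB97X-D/def2-SVP and 25.3 kcal/mol at ωB97M-V/def2-TZVP. I take the shifts one at a time. In electronic energy in the gas phase, the change from B3LYP-D3(BJ)/def2-SVP to B3LYP/6-31G(d)//B3LYP-D3(BJ)/def2-SVP raises the barrier, counted from the separated molecules, by 8.4 kcal/mol. In electronic energy in the gas phase, the change from B3LYP-D3(BJ)/def2-SVP to ωB97X-D/def2-SVP//B3LYP-D3(BJ)/def2-SVP raises the barrier, counted from the separated molecules, by 4.2 kcal/mol.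

Where does the step lead? The step has a reaction energy that comes to -22.8 kcal/mol between the separate, relaxed molecules of the two sides, in electronic energy at ωB97M-V/def2-TZVP//B3LYP-D3(BJ)/def2-SVP in the gas phase. The blind forecast of -12.0 kcal/mol for the reaction energy in electronic energy between the separate, relaxed molecules of the two sides at ωB97M-V/def2-TZVP//B3LYP-D3(BJ)/def2-SVP in the gas phase came out 10.8 kcal/mol too high. The path shows a reaction energy that comes to -17.8 kcal/mol between the minima at the two ends of the path, in electronic energy at ωB97M-V/def2-TZVP//B3LYP-D3(BJ)/def2-SVP in the gas phase. I also note a reaction energy that comes to -14.5 kcal/mol between the minima at the two ends of the path, in electronic energy at B3LYP-D3(BJ)/def2-SVP in the gas phase.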